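Take `C[c:2]1o[c:7](C)[cH:5][cH:9]1.FC[CH:4]=[O:3]>>C[C@:2]12O[C@:7](C)([CH:5]=[CH:9]1)[O:3][C@@H:4]2CF`. In `C[c:2]1[cH:9][cH:5][c:7](C)o1`, a five-membered ring with one oxygen, C2 and C7 are the two carbons bonded to the ring oxygen, and each carries a methyl group. Next to them stand C9 and C5, each with one hydrogen. In `[O:3]=[CH:4]CF`, C4 carries one hydrogen and the fluoromethyl group, and its double bond runs to O3.

What kind of step joins these two molecules? The step drawn here, read from left to right, is a hetero-Diels-Alder reaction of a diene with a heterodienophile.

Which bonds does the drawing change? Two bonds form: C2-C4 and C7-O3. C4-O3 drops to a single bond, C2-C9 and C5-C7 each drop to a single bond, and C9-C5 rises to a double bond. At the saddle point the reacting atoms form a ring of six atoms, and the transition state is endo.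

Where do the structures come from? The saddle point and the minima on both sides were optimised at B3LYP-D3(BJ)/def2-SVP, and each other level here is a single point on those structures.

How high is the barrier at the level of the geometry, and what is the balance between the two sides? Unless something else is named, an energy here is an electronic energy at B3LYP-D3(BJ)/def2-SVP in the gas phase and a barrier is counted from the separated molecules. The calculation gives a barrier that comes to 14.7 kcal/mol above the separated molecules, in electronic energy at B3LYP-D3(BJ)/def2-SVP in the gas phase. For the two sides it has a reaction energy that comes to -0.3 kcal/mol between the separate, relaxed molecules of the two sides, in electronic energy at B3LYP-D3(BJ)/def2-SVP in the gas phase.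

What does a single point at B3LYP/def2-SVP give? Here the saddle point stands at a barrier that comes to 22.4 kcal/mol above the separated molecules, in electronic energy at B3LYP/def2-SVP//B3LYP-D3(BJ)/def2-SVP in the gas phase. The two sides are separated by a reaction energy that comes to 7.3 kcal/mol between the separate, relaxed molecules of the two sides, in electronic energy at B3LYP/def2-SVP//B3LYP-D3(BJ)/def2-SVP in the gas phase. Going from B3LYP-D3(BJ)/def2-SVP to B3LYP/def2-SVP//B3LYP-D3(BJ)/def2-SVP, in electronic energy in the gas phase, raises the barrier, counted from the separated molecules, by 7.7 kcal/mol.

What remains is ωB97X-D/6-311+G(d,p), where functional and basis set both differ from those of the geometry's own level. What comes of that single point? The computed saddle point lies at a barrier that comes to 18.3 kcal/mol above the separated molecules, in electronic energy at ωB97X-D/6-311+G(d,p)//B3LYP-D3(BJ)/def2-SVP in the gas phase. Between the two sides the calculation has a reaction energy that comes to -1.4 kcal/mol between the separate, relaxed molecules of the two sides, in electronic energy at ωB97X-D/6-311+G(d,p)//B3LYP-D3(BJ)/def2-SVP in the gas phase. Going from B3LYP-D3(BJ)/def2-SVP to ωB97X-D/6-311+G(d,p)//B3LYP-D3(BJ)/def2-SVP, in electronic energy in the gas phase, raises the barrier, counted from the separated molecules, by 3.6 kcal/mol.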